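For the step `COC(=O)[N-:3][N+:8](C)=[CH2:2].C1COC([C:7]#[CH:4])O1>>COC(=O)[N:3]1[N:8](C)[CH2:2][CH:4]=[C:7]1C1OCCO1`, where between reactants and product does the saddle point lie, and how high does it stand?

The step drawn here, read from left to right, is a 1,3-dipolar cycloaddition of an azomethine imine to an alkyne.

Partner A is `[CH2:2]=[N+:8](C)[N-:3]C(=O)OC`, which bears C2, N3 and N8, and partner B is `[CH:4]#[C:7]C1OCCO1`, which bears C4 and C7. In partner A, C2 is a methylene end doubly bonded to N8; N8 bears a methyl group and a formal positive charge, and N3 bears a formal negative charge and the methoxycarbonyl group. Partner B is a terminal alkyne: C4 carries one hydrogen, and C7 carries the dioxolane ring through the ring carbon between its two oxygen atoms.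

Two bonds form: C2-C4 and N3-C7. C2-N8 drops to a single bond, and the triple bond C4-C7 ends as a double bond. The product therefore holds a new five-membered ring with its two nitrogen atoms side by side. The methoxycarbonyl group and the dioxolane ring end up on neighbouring ring atoms, N3 and C7.

The drawing leaves three matters open. Do these changes run in one stage or in several? How far has each new bond come at the saddle point? Which partner gives up electrons?

Along the path the bonds change in one stage. The optimised saddle point shows 2.24 Å for C2-C4 and 2.34 Å for N3-C7 at the transition state. The finished ring has a C2-C4 distance of 1.51 Å at the product end of the path and an N3-C7 distance of 1.41 Å.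

Charges are IAO charges and bond orders are Wiberg bond orders in the IAO basis, at B3LYP-D3(BJ)/def2-SVP. On that scale, C2-C4 stands at 29% of its change in bond order at the transition state, and N3-C7 stands at 20% of its change in bond order. The two forming bonds have made 25% of their change in bond order on average, and the step has a synchronicity of 0.82 at the transition state. The old multiple bonds appear as C2-N8 with a bond order of 1.44 at the transition state and C4-C7 with a bond order of 2.55. The saddle point is early.

As for the electrons, partner A has given up 0.05 e of charge at the transition state, and partner B has taken up 0.05 e of charge at the transition state.

How much energy does the climb to this point take? Unless the sentence names something else, read every energy as electronic energy at ωB97M-V/def2-TZVP on geometries from B3LYP-D3(BJ)/def2-SVP in the gas phase and every barrier as measured from the complex of the two partners. The calculation gives a barrier of 12.0 kcal/mol at ωB97M-V/def2-TZVP//B3LYP-D3(BJ)/def2-SVP in the gas phase, in electronic energy, above the complex of the two partners.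

Does the surrounding medium change that picture? At B3LYP-D3(BJ)/def2-SVP, in electronic energy, the SMD (solvation model based on density) continuum model of acetonitrile in place of the gas phase raises the barrier, counted from the complex of the two partners, by 1.5 kcal/mol. At B3LYP-D3(BJ)/def2-SVP, in electronic energy, the SMD (solvation model based on density) continuum model of toluene in place of the gas phase moves the barrier, counted from the complex of the two partners, by 0.5 kcal/mol: the two values count as about the same.

Where does the step end? Its computed balance is a -60.9 kcal/mol reaction energy at ωB97M-V/def2-TZVP//B3LYP-D3(BJ)/def2-SVP in the gas phase, in electronic energy, between the minima at the two ends of the path.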